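How high is the barrier for `c1c(ccc(OC)c1)CC[C@@H]1[C@H]([C:8](C(O1)=O)=[CH2:5])C.[CH2:2][N:4](C)C>>C[N:4](C)[CH2:2][CH2:5][C:8]1C(O[C@@H]([C@H]1C)CCc1ccc(cc1)OC)=O`, and how long is the forming bond at its transition state?

On seeing these structures the forecaster reasoned that the nucleophilic carbon radical C2 should attack the terminal methylene carbon C5. What happens here is an attack of a carbon radical at the unsubstituted end of an alkene that bears a carbonyl group. Let us read the drawing slowly. C5 is bonded to C8, a carbon of the five-membered lactone ring, and C2 is bonded to N4. The one bond that forms is C5-C2, and in the drawing C5-C8 becomes single.

The forecaster expected a good polar match. The nitrogen lone pair should raise the singly occupied orbital on C2, and the conjugated ester group should lower the acceptor orbital of the alkene. The forecaster reasoned that charge should flow from the radical into the alkene early in the approach. The forecaster argued that attack at C5 should be easy because only hydrogens would stand at that carbon.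

Next came the driving force. The forecaster reasoned that a carbon-carbon sigma bond replacing a pi bond should make the step strongly exothermic. A tertiary radical on C8 would also be stabilised by the lactone carbonyl. Some stabilisation of the starting radical should be lost, but the forecaster expected the driving force to remain large. The forecaster therefore expected an early transition state with a long forming bond.

For the barrier, the electronic cost from separated partners should be very small. The forecaster argued that the weak attraction between the associated partners must be overcome, which should add to that cost. The forecaster assumed that reaching the transition state should cost little entropy, although some soft modes should stiffen.

Now for the energies: the scale is gas-phase free energy (1 atm, 298 K, Grimme's treatment of low modes), from the partners' complex. OrbMol v2 (a neural network potential) produced both geometries and energies.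

The climb comes to a 5.7 kcal/mol barrier, and the blind forecast of 6.0 kcal/mol for the barrier lies 0.3 kcal/mol over the calculated value. The step as a whole shows a -14.2 kcal/mol reaction energy, from start to end of the path. A single arrangement and conformer of the partners was followed, and a lower one is not ruled out.

Take the alkene bond next. Three pictures of it give C5-C8 of length 1.32 Å at the reactant end, C5-C8 at 1.35 Å at the saddle point and C5-C8 at 1.47 Å at the product end of the path. For the nitrogen side, the same three give N4-C2 measuring 1.37 Å at the path's start, N4-C2 at 1.36 Å in the transition state and N4-C2 at 1.44 Å in the path's last minimum.

That leaves the bond that forms. The computation finds C5-C2 at 1.56 Å at the product end. Set beside it stands C5-C2 at 2.42 Å in the transition structure, and the guess of 2.40 Å for C5-C2 is 0.02 Å shorter than the calculated value. The potential stands in for ωB97M-V/def2-TZVPD.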